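`CC(=O)[N-:2]/[N+:6](C)=[N:3]/C.COC(=O)[CH:9]=[CH2:7]`

The bonds to reckon with are N3-C9, N2-C7, N3-N6 and C9-C7, in this step: `CC(=O)[N-:2]/[N+:6](C)=[N:3]/C.COC(=O)[CH:9]=[CH2:7]>>COC(=O)[C@H:9]1[N:3](C)[N:6](C)[N:2](C(C)=O)[CH2:7]1`. The step drawn here, read from left to right, is a 1,3-dipolar cycloaddition of an azimine to an alkene.

What are the two molecules on the left? The azimine is an open chain of three nitrogens, N2, N6 and N3. N2 carries an acetyl group and a formal negative charge, N6 carries a methyl group and a formal positive charge, and N3 carries a methyl group. The alkene is methyl acrylate: C9 carries the methoxycarbonyl group and one hydrogen, and C7 is the methylene end.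

Which atoms become bonded? N3-C9 forms between the methyl-bearing end of the azimine and the methoxycarbonyl-bearing carbon of the alkene. N2-C7 forms between the acetyl-bearing end and the methylene end. N3-N6 drops to a single bond, and C9-C7 drops to a single bond.

What stands on the right? One molecule, a five-membered ring of three nitrogens in a row and two carbons. Each ring nitrogen has three single bonds, and neither formal charge remains. C9 is drawn as a stereocentre.

The comparison is of electronic energies in the gas phase; both levels are run on one set of geometries, from B3LYP-D3(BJ)/def2-SVP; each reaction energy is taken between the separate, relaxed molecules of the two sides. From B3LYP-D3(BJ)/def2-SVP to B3LYP-D3(BJ)/def2-TZVP this step's reaction energy goes from -48.0 kcal/mol to -37.8 kcal/mol; the shift is +10.2 kcal/mol. Within the class, over 232 counted steps, the median shift is +10.0 kcal/mol and eight of ten fall between +8.5 kcal/mol and +11.5 kcal/mol; this step is among those counted and lies inside that span. Given a further step of the class, add 10.0 kcal/mol to its reaction energy at B3LYP-D3(BJ)/def2-SVP to estimate the one at B3LYP-D3(BJ)/def2-TZVP, allowing 1.5 kcal/mol (how far the span above reaches from its median); what the margin covers is the shift's spread among the counted steps, not the error of either level. Applied to this step, the rule turns -48.0 kcal/mol into -38.0 kcal/mol (plus 10.0 kcal/mol), against -37.8 kcal/mol at B3LYP-D3(BJ)/def2-TZVP; the difference, 0.2 kcal/mol, is inside the margin. This step's reaction energy is better taken from ωB97M-V/def2-TZVP, which on the same geometries gives -49.4 kcal/mol.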